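The bonds to be made and broken in `CS[C:8](=[S:7])[O:1][c:5]1ccccc1>>CS[C:8]([S:7][c:5]1ccccc1)=[O:1]` are C5-S7 and C5-O1. The step drawn here, read from left to right, is a 1,3 shift of an aryl group from oxygen to sulfur in O-aryl thiono compounds. The reactant is a dithiocarbonate ester. Its central carbon C8 carries three partners: S7 through a double bond, O1 through a single bond, and a methylthio group through that group's sulfur. O1 is the bridge between C8 and C5, and C5 is the one carbon of a phenyl group that bears a heteroatom. The ring has six carbons and no further substituent. C5 has two ring carbons as neighbours, and each of them carries a hydrogen. S7 is terminal in this drawing, bonded to C8 alone. The product is a dithiocarbonate ester as well, with a carbonyl group at C8: O1 is the terminal atom here, bonded to C8 alone, and S7 is the bridge between C8 and C5. Beside the carbonyl oxygen, C8 bears two sulfur atoms, S7 and that of the methylthio group. On the product side C5-S7 is the new bond and C5-O1 is gone. O1-C8 rises to a double bond, and C8-S7 drops to a single bond. The geometries come from B3LYP-D3(BJ)/def2-SVP and stay the same at both levels; electronic energies in the gas phase are used throughout; each reaction energy is taken between the reactant and the product, each at its lowest located minimum. From B3LYP-D3(BJ)/def2-SVP to ωB97M-V/def2-TZVP this step's reaction energy goes from -13.2 kcal/mol to -14.7 kcal/mol: a shift of -1.5 kcal/mol. In this class, with 253 steps counted, the median shift is -1.4 kcal/mol and eight of ten fall between -1.9 kcal/mol and -1.0 kcal/mol; this step, one of those counted, lies inside that span. With a further step of this class in hand, the estimate of the reaction energy at ωB97M-V/def2-TZVP is the value at B3LYP-D3(BJ)/def2-SVP less 1.4 kcal/mol, usually to within 0.5 kcal/mol (how far that span reaches from its median); the margin tells how well the one level can stand in for the other in this class, not how accurate either is. Applied to this step, the rule turns -13.2 kcal/mol into -14.6 kcal/mol (less 1.4 kcal/mol), where ωB97M-V/def2-TZVP gives -14.7 kcal/mol; the difference, 0.1 kcal/mol, is inside the margin; taken over unchanged, the value at B3LYP-D3(BJ)/def2-SVP would lie 1.5 kcal/mol from the one at ωB97M-V/def2-TZVP.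

How often such an estimate holds was counted on some computed cases of the class; for further cases it may hold less often.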